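`[Pd:5]([Cl:2])([C@H:4]([CH2:6]c1c(c(Cl)ccc1)O[C@@H](CCn1ccnc1)c1ccc(cc1)C)C(=O)OC)<-[P:1](C(C)(C)C)(C)C(C)(C)C`

The ester on C4 and the chlorinated aryl ether on C6, with its imidazole-bearing side chain, pass through the step untouched, and the ether carbon keeps its configuration. The step is drawn here: `[Pd:5]([Cl:2])([C@H:4]([CH2:6]c1c(c(Cl)ccc1)O[C@@H](CCn1ccnc1)c1ccc(cc1)C)C(=O)OC)<-[P:1](C(C)(C)C)(C)C(C)(C)C>>[PdH:5]<-1(<-[P:1](C(C)(C)C)(C(C)(C)C)C)(<-[CH:6](=[CH:4]1C(OC)=O)c1c(O[C@@H](CCn2ccnc2)c2ccc(C)cc2)c(Cl)ccc1)[Cl:2]` The step is a beta-hydride elimination at palladium. At the start Pd5 bears di-tert-butylmethylphosphine and chloride. Both energies and geometries were produced by OrbMol v2 (a neural network potential). By the drawing, Pd5-H6 forms, and C6-H6 breaks; C6 joins Pd5 as part of the bound alkene. At the start H6 and C6 are held by Pd5 in an agostic contact that is not drawn. On Pd5, C4 lies opposite P1 at the start and the former H6 opposite Cl2 at the end, and no rearranged form was calculated. The bound alkene ends with its two groups on opposite sides of the double bond.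

A forecaster was given the structures, the kind of step and a remark on the starting form, and no number. It reasoned that the start was already primed: the agostic hydrogen left the metal with an open site and no ligand to lose, and the hydrogen had only to slide across, which argued for a small barrier. The ester on C4, it judged, penalised the change a little by strengthening the bond from that carbon to the metal, yet rewarded the step late by making the alkene a better acceptor of electrons from Pd5. The electron-rich phosphine supplied those electrons, and the aryl group on C6 added crowding but also stabilised the forming double bond. Chloride, opposite the agostic hydrogen and then the hydride, seemed an acceptable placement for a weak donor. A strong carbon-hydrogen bond was being traded for a metal hydride and a side-on alkene from an already stabilised start, and the forecaster placed the end slightly uphill. It pictured a late saddle, with Pd5-H6 almost a full hydride bond and C6-H6 clearly broken.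

The calculation gives this picture of the path. At the transition state Pd5-H6 is 1.55 Å, after the step 1.53 Å; on Pd5-H6 at the saddle point the forecaster gave 1.60 Å, which is 0.05 Å too long. Before the step C6-H6 is 1.25 Å, at the transition state 1.66 Å; for C6-H6 at the saddle point the guess came to 1.50 Å, 0.16 Å too short. Pd5-C6 is 2.25 Å before the step and 2.23 Å at the saddle, and before the step Pd5-C4 is 2.05 Å, at the saddle point 2.15 Å, after the step 2.28 Å. C4-C6 is 1.41 Å at the transition state, against 1.47 Å before the step and 1.36 Å after the step. Before the step Pd5-Cl2 is 2.31 Å, at the transition state 2.35 Å, after the step 2.40 Å, and at the transition state Pd5-P1 stands at 2.30 Å; it is 2.35 Å before the step and 2.26 Å after the step. OrbMol v2 imitates ωB97M-V/def2-TZVPD; a small network trained at that level on similar steps corrected the electronic energies. The energies that follow come from that corrected treatment. The zero is the starting minimum, in gas-phase electronic energy. The forward path crosses a barrier that comes to 1.9 kcal/mol. One initial conformer stands behind the barrier. The guess for the barrier, 6.0 kcal/mol, was 4.1 kcal/mol too high. Counted from the start, the final form is 4.0 kcal/mol lower, and the forecast of 3.0 kcal/mol for end minus start lay 7.0 kcal/mol too high. In one direction, forward or back, the barrier is near the error of the method, and zero-point energy is left out of the electronic energies, and a hydrogen moves in this step.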